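Read `C[N-:1][N+:2]#[C:8]C(F)(F)F.C=[C:3]=[CH2:5]>>C=[C:3]1[N:1](C)[N:2]=[C:8](C(F)(F)F)[CH2:5]1` from left to right and you have two bonds to make, C8-C5 and N1-C3, and no bond to break outright. As drawn, from left to right, this step is a 1,3-dipolar cycloaddition of a nitrile imine to an alkene.

What are the two molecules? The first, `C[N-:1][N+:2]#[C:8]C(F)(F)F`, is an open chain: a methyl group on N1, then N2, then C8, with a trifluoromethyl group on C8. N1 carries a formal negative charge, N2 carries a formal positive charge, and a triple bond joins N2 to C8. The second, `C=[C:3]=[CH2:5]`, is allene: three carbons in a row, joined by two double bonds. C3 is the middle carbon, C5 is one methylene end, and the other methylene end carries no label.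

Which atoms meet? Take the three-atom unit of N1, N2 and C8: its two ends are N1 and C8. Now take one double bond of allene: its two carbons are C3 and C5. N1 gains C3 as a new partner, and C8 gains C5.

What happens to the multiple bonds? C8-N2 drops to a double bond. C5-C3 drops to a single bond. The second double bond of allene, from C3 to the unlabelled methylene end, stands in the product as drawn.

What sits at the reacting atoms? N1 has its methyl group, C8 has its trifluoromethyl group, C5 has two hydrogens, and C3 has none. Does any hydrogen change its atom? No: C5 has two hydrogens on both sides of the arrow.

The product, `C=[C:3]1[N:1](C)[N:2]=[C:8](C(F)(F)F)[CH2:5]1`, is new in one five-membered ring of C3, N1, N2, C8 and C5, and it carries neither formal charge. C3 now bears an exocyclic double bond.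

Counted from the separated molecules; in this class two molecules meet at the saddle point; all at B3LYP-D3(BJ)/def2-SVP, geometries and harmonic frequencies too, as ideal gases at 298.15 K and 1 atm each. From electronic to Gibbs free energy a barrier adds three changes: zero-point energy, thermal enthalpy, and entropy times minus the temperature. This reaction's barrier: 4.9 kcal/mol in electronic energy, 17.5 kcal/mol in free energy; the correction is +12.6 kcal/mol. Two molecules become one unit at the saddle point, so free motion turns into vibration: the entropy term alone comes to +12.1 kcal/mol. 176 reactions of the class are counted: their median correction is +13.2 kcal/mol, and four of five run from +12.5 kcal/mol to +14.3 kcal/mol; here it lies inside that range. Among these reactions a correction of +13.2 kcal/mol brought the electronic barrier to the one in free energy, within a margin of 1.1 kcal/mol, in at least four cases in five. Here: 4.9 kcal/mol plus 13.2 kcal/mol makes 18.1 kcal/mol, against 17.5 kcal/mol computed: 0.6 kcal/mol apart, inside the margin.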